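How far does the barrier of this step shift between the two calculations, and what should I allow for on another step of its kind?

Start with what stands on the reacting atoms in the reaction as drawn: `O=[N+]([O-])c1cccc([C:7]([CH:5]=[C:8]=[O:10])=[O:9])c1.C[C:4]#[CH:3]>>C[c:4]1[c:8](=[O:10])[cH:5][c:7](-c2cccc([N+](=O)[O-])c2)[o:9][cH:3]1`. The step drawn here, read from left to right, is a [4+2] cycloaddition of an alpha-oxoketene with an alkyne to a 4H-pyran-4-one.

Take the oxoketene. A chain of three carbons, C7, C5 and C8, hangs on a phenyl ring. C7 is a ketone carbon: it holds O9 by a double bond, and it bears that aryl ring, whose nitro group stands meta to the point of attachment. Its neighbour C5 bears one hydrogen. C5 is joined by a double bond to C8, and C8 is joined by a double bond to O10, which makes C8 the ketene carbon, with no hydrogen on it.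

The other molecule is propyne. Its triple bond joins C3 and C4. C3 is the terminal carbon and bears one hydrogen, and C4 bears the methyl group.

Now the changes between these atoms. Two bonds form: O9-C3 joins the ketone oxygen to the terminal alkyne carbon, and C8-C4 joins the ketene carbon to the carbon with the methyl group. C7-C5, a single bond in the oxoketene, rises to a double bond. O9-C7 drops to a single bond, and so does C5-C8. C3-C4, a triple bond in propyne, is a double bond in the product.

What is new in the product is a six-membered ring of O9, C3, C4, C8, C5 and C7. O9 is the ring oxygen, and C8 carries O10 as a ring carbonyl group.

Gas phase, electronic energies, barriers from the separated molecules; the geometries come from B3LYP-D3(BJ)/def2-SVP.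

The barrier of this step: 16.2 kcal/mol at B3LYP-D3(BJ)/def2-SVP; 24.4 kcal/mol at ωB97M-V/def2-TZVP; the move, +8.2 kcal/mol.

The class's own record, 127 steps computed alike: a median move of +7.4 kcal/mol, eight of ten from +6.1 kcal/mol to +8.2 kcal/mol: this step lies at the upper edge of that span.

In eight of ten or more of these steps the class's median, added to the barrier at B3LYP-D3(BJ)/def2-SVP, gave the barrier at ωB97M-V/def2-TZVP to within 1.3 kcal/mol: on a next step of the class computed alike allow for that much.

For this step the sum is 23.6 kcal/mol and the barrier at ωB97M-V/def2-TZVP 24.4 kcal/mol: 0.8 kcal/mol apart, within the allowance; without the median added the miss is 8.2 kcal/mol; this step is one of the 127 steps counted.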